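Which groups sit on the reacting atoms of `C[C:4](Cl)=[C:9]=O.CCC[CH:7]=[O:6]>>CCC[C@@H:7]1[C@@:4](C)(Cl)[C:9](=O)[O:6]1`?

The step drawn here, read from left to right, is a [2+2] cycloaddition of a ketene with a carbonyl compound to a beta-lactone.

What does each reacting atom carry on the left-hand side? In the ketene, C4 bears a chlorine atom and a methyl group and is doubly bonded to C9, which is doubly bonded in turn to its own oxygen atom. The second molecule is butanal: its aldehyde carbon C7 bears a propyl chain and one hydrogen and is doubly bonded to O6.

What stands on the right-hand side? One molecule stands there, the beta-lactone, and its ring has four members: three carbons and one oxygen. O6, from butanal, is the ring oxygen, and the carbonyl group of the product is the one at C9, with the oxygen atom that came from the ketene.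

Which bonds are new? Two bonds form. C4-C7 joins the chlorine-bearing carbon of the ketene to the aldehyde carbon, and C9-O6 joins the central carbon of the ketene to the aldehyde oxygen.

Which bonds are gone? As drawn, no bond breaks outright. C4-C9 drops to a single bond, and C7-O6 drops to a single bond.

What appears at the reacting atoms? C4 and C7 are stereocentres in the product, each drawn with a defined configuration; neither is a stereocentre in the reactants.

Geometries, harmonic frequencies and energies are all computed at B3LYP-D3(BJ)/def2-SVP in the gas phase; throughout this class two molecules become one; the two reaction energies told here are taken between the separate, relaxed molecules of the two sides, as the product side's energy less the reactant side's; each species counts as an ideal gas at 1 atm, 298.15 K.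

This step's reaction energy is -37.9 kcal/mol in electronic energy and -19.8 kcal/mol in free energy: a correction of +18.1 kcal/mol.

Two molecules end as one, so free motion has turned into vibration: the entropy term alone comes to +14.8 kcal/mol; the rest of the correction, +3.3 kcal/mol, is zero-point energy and thermal enthalpy.

Over 22,021 computed steps of every class in which two molecules become one (up to 28 non-hydrogen atoms), the median correction is +18.1 kcal/mol, four in five from +16.1 kcal/mol to +19.7 kcal/mol; a step of an unknown class can go by this: add 18.1 kcal/mol to its electronic reaction energy, give or take 2.0 kcal/mol. That margin comes from the classes counted, most of them cycloadditions, and does not hold for every class: many steps that join two molecules add only about 15 kcal/mol.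

Counting this class alone, 383 steps give a median correction of +18.2 kcal/mol, four in five between +17.1 kcal/mol and +19.0 kcal/mol; this step lies inside that range.

The class's rule gives a further step's reaction energy in free energy as its electronic reaction energy plus 18.2 kcal/mol, give or take 1.1 kcal/mol (how far that range reaches from its median); the margins told here describe the correction's spread, not the reaction energy's accuracy.

For this step the coarser estimate, -19.8 kcal/mol, meets the computed value to the tenth.

The class's rule, worked likewise: -37.9 kcal/mol plus 18.2 kcal/mol gives -19.7 kcal/mol, 0.1 kcal/mol from the computed -19.8 kcal/mol, inside the class's margin of 1.1 kcal/mol; of the two the rule by the count of molecules lands nearer.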